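Look at the groups on the reacting atoms in `C[C:9](=[CH2:2])[C:4](F)=[CH2:5].C/[N:6]=[CH:3]/c1cccnc1>>C[C:9]1=[C:4](F)[CH2:5][C@@H:3](c2cccnc2)[N:6](C)[CH2:2]1`. In the diene, C4 carries a fluorine and C9 carries a methyl group, while C2 and C5 are methylene ends. In the imine partner, C3 carries a pyridine ring and a hydrogen, and N6 carries a methyl group. Which bonds must change? C5-C3 forms and C2-N6 forms. The product holds a six-membered ring. C4-C9 rises to a double bond, C5-C4 drops to a single bond, C9-C2 drops to a single bond, and C3-N6 drops to a single bond. The step drawn here, read from left to right, is a hetero-Diels-Alder reaction of a diene with a heterodienophile.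

What should such a step cost? The forecaster assumed that the methyl group and the fluorine would change the diene only mildly. The forecaster reasoned that the imine would be a poor dienophile. The forecaster expected a barrier above that of an all-carbon dienophile with no catalyst present. And the energy of reaction? The forecaster reasoned that trading two pi bonds for two sigma bonds would release energy. The forecaster thought that lost conjugation between the imine and the pyridine ring would pay back part of it.

Now you need a convention. Unless the sentence names something else, read every energy as electronic energy at ωB97M-V/def2-TZVP on geometries from B3LYP-D3(BJ)/def2-SVP in the gas phase and every barrier as measured from the separated molecules. So how high is the saddle point? The calculation arrives at a 23.6 kcal/mol barrier at ωB97M-V/def2-TZVP//B3LYP-D3(BJ)/def2-SVP in the gas phase, in electronic energy, above the separated molecules. The blind forecast of 28.0 kcal/mol for the barrier in electronic energy above the separated molecules at ωB97M-V/def2-TZVP//B3LYP-D3(BJ)/def2-SVP in the gas phase came out 4.4 kcal/mol too high.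

That is one number of several for the same saddle point, so walk through the other kinds of energy. Zero-point energy comes in next, and you read a 25.0 kcal/mol barrier at ωB97M-V/def2-TZVP//B3LYP-D3(BJ)/def2-SVP in the gas phase, in electronic energy with zero-point energy, above the separated molecules. The enthalpy of activation is the heat content of the saddle point minus that of the separated molecules, with zero-point and thermal motion counted in. Here you have a 24.5 kcal/mol barrier at ωB97M-V/def2-TZVP//B3LYP-D3(BJ)/def2-SVP in the gas phase, in enthalpy, above the separated molecules. Free energy is the next stop, with a 38.5 kcal/mol barrier at ωB97M-V/def2-TZVP//B3LYP-D3(BJ)/def2-SVP in the gas phase, in free energy (harmonic, 1 atm), above the separated molecules. What do the low modes do? You find a 39.2 kcal/mol barrier at ωB97M-V/def2-TZVP//B3LYP-D3(BJ)/def2-SVP in the gas phase, in free energy (low modes after Grimme, 1 atm), above the separated molecules. And the standard state? Change it and you read a 36.7 kcal/mol barrier at ωB97M-V/def2-TZVP//B3LYP-D3(BJ)/def2-SVP in the gas phase, in free energy (harmonic, 1 M), above the separated molecules and a 37.3 kcal/mol barrier at ωB97M-V/def2-TZVP//B3LYP-D3(BJ)/def2-SVP in the gas phase, in free energy (low modes after Grimme, 1 M), above the separated molecules.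

Now hold the structures fixed and change the level. One set of structures, the saddle point and the minima on both sides as optimised at B3LYP-D3(BJ)/def2-SVP, gives a barrier in electronic energy above the separated molecules in the gas phase of 16.0 kcal/mol at B3LYP-D3(BJ)/def2-SVP, 20.2 kcal/mol at B3LYP-D3(BJ)/def2-TZVP, 19.4 kcal/mol at M06-2X/6-31G(d), 17.2 kcal/mol at PBE0-D3(BJ)/def2-TZVP and 23.6 kcal/mol at ωB97M-V/def2-TZVP. Take them one by one: going from B3LYP-D3(BJ)/def2-SVP to B3LYP-D3(BJ)/def2-TZVP//B3LYP-D3(BJ)/def2-SVP, in electronic energy in the gas phase, raises the barrier, counted from the separated molecules, by 4.2 kcal/mol. Next, going from B3LYP-D3(BJ)/def2-SVP to M06-2X/6-31G(d)//B3LYP-D3(BJ)/def2-SVP, in electronic energy in the gas phase, raises the barrier, counted from the separated molecules, by 3.4 kcal/mol. Then, going from B3LYP-D3(BJ)/def2-SVP to PBE0-D3(BJ)/def2-TZVP//B3LYP-D3(BJ)/def2-SVP, in electronic energy in the gas phase, raises the barrier, counted from the separated molecules, by 1.2 kcal/mol.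

What about a surrounding medium? Going from the gas phase to the SMD (solvation model based on density) continuum model of acetonitrile at B3LYP-D3(BJ)/def2-SVP, in electronic energy, moves the barrier, counted from the separated molecules, by 0.2 kcal/mol: the two values count as about the same. Next, going from the gas phase to the SMD (solvation model based on density) continuum model of toluene at B3LYP-D3(BJ)/def2-SVP, in electronic energy, moves the barrier, counted from the separated molecules, by 0.3 kcal/mol: the two values count as about the same. Then, going from the gas phase to a conductor-like polarizable continuum model of toluene at B3LYP-D3(BJ)/def2-SVP, in electronic energy, moves the barrier, counted from the separated molecules, by 0.6 kcal/mol: the two values count as about the same.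

Where does the step lead? The path ends with a -29.6 kcal/mol reaction energy at ωB97M-V/def2-TZVP//B3LYP-D3(BJ)/def2-SVP in the gas phase, in electronic energy, between the minima at the two ends of the path. The step shows a -27.2 kcal/mol reaction energy at B3LYP-D3(BJ)/def2-SVP in the gas phase, in electronic energy, between the minima at the two ends of the path. The molecules give a -32.5 kcal/mol reaction energy at ωB97M-V/def2-TZVP//B3LYP-D3(BJ)/def2-SVP in the gas phase, in electronic energy, between the separate, relaxed molecules of the two sides. The blind forecast of -31.0 kcal/mol for the reaction energy in electronic energy between the separate, relaxed molecules of the two sides at ωB97M-V/def2-TZVP//B3LYP-D3(BJ)/def2-SVP in the gas phase came out 1.5 kcal/mol too high, which counts as a hit.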